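The pinacol ring on boron and the sulfur-linked pyrazolopyrimidine with its pyridylmethyl group come through this catalytic step untouched, and that is where to start when you read it. Here is the step in full: `[Cu:4]<-1(<-[P:3](c2ccccc2)(c2ccccc2)c2ccccc2)(<-[CH:2](CCSc2c3cnn(Cc4cccnc4)c3ncn2)=[CH2:5]1)[B:1]1OC(C)(C)C(C)(O1)C>>[Cu:4](<-[P:3](c1ccccc1)(c1ccccc1)c1ccccc1)[C@@H:2](CCSc1ncnc2c1cnn2Cc1cccnc1)[CH2:5][B:1]1OC(C)(C(C)(O1)C)C`

An arrow in the drawing marks a ligand atom that lends electrons to the metal, and neighbouring carbons with arrows are held side-on as one unit. At the start Cu4 holds triphenylphosphine. The other partners on the metal are the boryl group at B1 and the terminal alkene of C2 and C5, which carries the chain to the sulfur. As drawn, the step is an insertion of an alkene into a copper-boron bond that leaves copper on the inner carbon. As the drawing has it, C5-B1 forms while Cu4-B1 and Cu4-C5 break. The neural network potential OrbMol v2 yielded both energies and geometries; OrbMol v2 was fitted to ωB97M-V/def2-TZVPD, and a small network trained at that level on like steps corrected energies and geometries alike. All three points were calculated as singlets. The drawing set the direction of addition, the calculation did not find it, and the direction with Cu4 on C5 is not covered here. No other reactive group of the molecule was tested.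

The forecaster was given the structures, the type of step, the method and a remark on the start, but no number. The forecaster read Cu4 as holding a strongly donating boryl group, a modest phosphine and the side-on alkene, and it judged this crowded triangle already primed, with the boryl group pushing electron density into the antibonding orbital of the alkene while the empty orbital on B1 reached for C5. It expected boron to go to the unhindered terminal carbon and copper to stay on the substituted carbon C2, through a compact saddle point with Cu4, B1, C5 and C2 nearly coplanar. It reasoned that triphenylphosphine donates less than a carbene ligand, which held the alkene somewhat tighter and left the boryl group less nucleophilic, and that an unactivated alkyl alkene gave no aryl or carbonyl help to the growing carbon-copper bond, so it argued against a tiny barrier while still counting the empty orbital on boron as easy assistance. It treated the remote heterocycle as a spectator, with weak contacts at most nudging the energies. It judged the step clearly downhill, as a strong boron-carbon sigma bond and a copper-alkyl bond replaced a weak copper-boron bond and the alkene pi bond, with relief of crowding around copper helping and the secondary copper alkyl counting somewhat against. It placed the saddle point early to moderate, with Cu4-B1 stretching only modestly as boron stayed bridged between copper and C5.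

The scale is gas-phase electronic energy, from the starting minimum. The path crosses a saddle point 15.3 kcal/mol above the start. The path began from a single initial conformer. The end lies 19.6 kcal/mol below the start, which leaves an activation barrier of 34.9 kcal/mol for the way back. Zero-point energy is left out of the electronic energies. The guess for the barrier, 12.0 kcal/mol, was 3.3 kcal/mol too low. The forecast of -24.0 kcal/mol for end minus start ended up 4.4 kcal/mol too low.

Now to the geometry, starting with the bond to boron. Cu4-B1 is 2.04 Å both at the outset and at the top. For Cu4-B1 at the saddle the guess was 2.17 Å, 0.13 Å too long. Cu4-C5 is 1.97 Å at the top, against 2.08 Å at the outset and 2.91 Å at the finish. At the top Cu4-C2 comes to 2.00 Å; it is 2.15 Å at the outset and 1.96 Å at the finish. C2-C5 runs from 1.37 Å at the outset to 1.48 Å at the top and to 1.56 Å at the finish. Cu4-P3 passes from 2.28 Å through 2.16 Å at the top to 2.22 Å. At the finish C5-B1 measures 1.56 Å. The saddle-point length of C5-B1 is left out, as the method fixes it less well.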